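`C/[CH:1]=[CH:5]\[CH:8]=[CH2:6].CCC/[CH:9]=[N:2]/C`

Start with the groups on the reacting atoms. The diene carries a methyl group on C1, and its far end, C6, is a plain methylene end. The imine carries a propyl group on C9 and a methyl group on N2. On the board, the step is `C/[CH:1]=[CH:5]\[CH:8]=[CH2:6].CCC/[CH:9]=[N:2]/C>>CCC[C@@H:9]1[C@H:1](C)[CH:5]=[CH:8][CH2:6][N:2]1C`.

The step drawn here, read from left to right, is a hetero-Diels-Alder reaction of a diene with a heterodienophile.

Which bonds change? C1-C9 forms, and C6-N2 forms. C9-N2 drops to a single bond, C1-C5 drops to a single bond, C8-C6 drops to a single bond, and C5-C8 rises to a double bond. The product ring holds six atoms.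

What would you guess from the drawing alone? The forecaster reasoned that nothing activated either partner. It reasoned that the alkyl groups on the imine would leave its empty orbital unlowered. The forecaster expected a weak orbital match with an alkyl-substituted diene. It also expected the methyl group on C1 to cost energy on the way to the transition state. The barrier should then sit above that of an ordinary all-carbon cycloaddition. The forecaster expected a downhill step because two pi bonds would give way to two sigma bonds. It reasoned that trading the carbon-nitrogen pi bond for a sigma bond would pay less than the all-carbon case.

So how high is the barrier? First fix the convention: unless the sentence names something else, read every energy as electronic energy at ωB97M-V/def2-TZVP on geometries from B3LYP-D3(BJ)/def2-SVP in the gas phase and every barrier as measured from the separated molecules. The calculation gives a 32.1 kcal/mol barrier in electronic energy above the separated molecules at ωB97M-V/def2-TZVP//B3LYP-D3(BJ)/def2-SVP in the gas phase. On that number, the blind forecast of 30.0 kcal/mol for the barrier in electronic energy above the separated molecules at ωB97M-V/def2-TZVP//B3LYP-D3(BJ)/def2-SVP in the gas phase was 2.1 kcal/mol too low.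

Now change the kind of energy, one term at a time. First comes a 34.2 kcal/mol barrier in electronic energy with zero-point energy above the separated molecules at ωB97M-V/def2-TZVP//B3LYP-D3(BJ)/def2-SVP in the gas phase. Enthalpy gives a 33.4 kcal/mol barrier in enthalpy above the separated molecules at ωB97M-V/def2-TZVP//B3LYP-D3(BJ)/def2-SVP in the gas phase. Free energy enters with a 47.6 kcal/mol barrier in free energy (harmonic, 1 atm) above the separated molecules at ωB97M-V/def2-TZVP//B3LYP-D3(BJ)/def2-SVP in the gas phase. Treating the low modes differently gives a 48.1 kcal/mol barrier in free energy (low modes after Grimme, 1 atm) above the separated molecules at ωB97M-V/def2-TZVP//B3LYP-D3(BJ)/def2-SVP in the gas phase.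

What is a standard state? For a free energy of dissolved molecules, it is the reference concentration at which every species is counted. Change it, and you read a 45.7 kcal/mol barrier in free energy (harmonic, 1 M) above the separated molecules at ωB97M-V/def2-TZVP//B3LYP-D3(BJ)/def2-SVP in the gas phase. With the low modes treated as before, you reach a 46.3 kcal/mol barrier in free energy (low modes after Grimme, 1 M) above the separated molecules at ωB97M-V/def2-TZVP//B3LYP-D3(BJ)/def2-SVP in the gas phase.

Next, hold the structures and change the method. Keeping the structures of the saddle point and of the minima on both sides as B3LYP-D3(BJ)/def2-SVP gave them, the barrier in electronic energy above the separated molecules in the gas phase is 25.8 kcal/mol at B3LYP-D3(BJ)/def2-SVP, 29.1 kcal/mol at M06-2X/6-311+G(d,p), 30.4 kcal/mol at ωB97X-D/6-311+G(d,p), 28.7 kcal/mol at ωB97X-D/def2-SVP and 32.1 kcal/mol at ωB97M-V/def2-TZVP. Set against the geometry's own level, from B3LYP-D3(BJ)/def2-SVP to ωB97X-D/def2-SVP//B3LYP-D3(BJ)/def2-SVP the barrier, counted from the separated molecules, rises by 2.9 kcal/mol; both barriers are in electronic energy in the gas phase. In the same way, from B3LYP-D3(BJ)/def2-SVP to M06-2X/6-311+G(d,p)//B3LYP-D3(BJ)/def2-SVP the barrier, counted from the separated molecules, rises by 3.3 kcal/mol; both barriers are in electronic energy in the gas phase. Likewise, from B3LYP-D3(BJ)/def2-SVP to ωB97X-D/6-311+G(d,p)//B3LYP-D3(BJ)/def2-SVP the barrier, counted from the separated molecules, rises by 4.6 kcal/mol; both barriers are in electronic energy in the gas phase.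

And a solvent? At B3LYP-D3(BJ)/def2-SVP, in electronic energy, a conductor-like polarizable continuum model of acetonitrile in place of the gas phase raises the barrier, counted from the separated molecules, by 1.5 kcal/mol. Next, at B3LYP-D3(BJ)/def2-SVP, in electronic energy, the SMD (solvation model based on density) continuum model of acetonitrile in place of the gas phase moves the barrier, counted from the separated molecules, by 0.9 kcal/mol: the two values count as about the same. Turning to toluene, at B3LYP-D3(BJ)/def2-SVP, in electronic energy, a conductor-like polarizable continuum model of toluene in place of the gas phase moves the barrier, counted from the separated molecules, by 0.8 kcal/mol: the two values count as about the same. Then, at B3LYP-D3(BJ)/def2-SVP, in electronic energy, the SMD (solvation model based on density) continuum model of toluene in place of the gas phase moves the barrier, counted from the separated molecules, by 0.7 kcal/mol: the two values count as about the same.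

Where does the step lead? The step has a reaction energy that comes to -28.1 kcal/mol in electronic energy between the minima at the two ends of the path at B3LYP-D3(BJ)/def2-SVP in the gas phase. It has a reaction energy that comes to -29.8 kcal/mol in electronic energy between the minima at the two ends of the path at ωB97M-V/def2-TZVP//B3LYP-D3(BJ)/def2-SVP in the gas phase. It also has a reaction energy that comes to -30.9 kcal/mol in electronic energy between the separate, relaxed molecules of the two sides at ωB97M-V/def2-TZVP//B3LYP-D3(BJ)/def2-SVP in the gas phase. The blind forecast of -28.0 kcal/mol for the reaction energy in electronic energy between the separate, relaxed molecules of the two sides at ωB97M-V/def2-TZVP//B3LYP-D3(BJ)/def2-SVP in the gas phase was 2.9 kcal/mol too high.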